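The bonds to be made and broken can be read from the labels of the reaction as drawn, `COC[C@H:6]1[CH2:8][CH:9]=[N:3]1>>COC/[CH:6]=[N:3]\[CH:9]=[CH2:8]`. C8-C6 breaks. C8-C9 rises to a double bond, N3-C6 rises to a double bond, and C9-N3 drops to a single bond. No bond forms between atoms that are unlinked on the left, so the account of this step comes to one broken bond and three changes of order.

The reactant is a four-membered ring built from C6, C8, C9 and N3. C9 and N3 carry the one double bond of the ring, and C8-C6 stands opposite it. C6 is bonded to N3, bears one hydrogen and the methoxymethyl group, and is a stereocentre as drawn. C8 is a methylene group linking C6 to C9, and C9 bears one hydrogen.

The right side of the equation is an open chain, and its four labelled atoms run in the sequence C8, C9, N3, C6, with double, single and double bonds along it. C8 is now a methylene end. C6 is a doubly bonded carbon that still bears its hydrogen and the methoxymethyl group, and it is no longer a stereocentre. Each labelled carbon carries the same number of hydrogens on both sides, so no hydrogen changes its atom, and the product is an isomer of the reactant. The methoxymethyl group, whose oxygen is separated from C6 by one methylene carbon, has no bond among those that change. The product is drawn with that group and C9 cis to each other across the double bond at C6. The drawings establish this connectivity and nothing beyond it.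

Each number in a solvent rests on single points at the gas-phase geometries, in electronic energy at B3LYP-D3(BJ)/def2-SVP, and is set against the gas phase; the barrier is counted from the minimum at the reactant end of the path; up to 0.5 kcal/mol counts as about the same. The ring opening comes out with a barrier of 34.4 kcal/mol in the gas phase. Acetonitrile raises the barrier by 0.4 kcal/mol in the conductor-like model and raises it by 1.3 kcal/mol in SMD: the first counts as about the same as in the gas phase. Toluene raises the barrier by 0.2 kcal/mol in the conductor-like model and raises it by 1.0 kcal/mol in SMD: the first counts as about the same as in the gas phase. In the conductor-like model the barrier comes out about the same in acetonitrile and in toluene: 0.2 kcal/mol apart. Charges are IAO charges. The labelled atoms are C6, C8, C9 and N3, the ring atoms of the reactant as drawn, and at them C8-C6 breaks, C8-C9 and N3-C6 rise to double bonds, and C9-N3 drops to a single bond. At the transition state the labelled atoms bear about as much charge, signs aside, as at the reactant end of the path. In every 100 steps computed alike whose labelled atoms bear about as much charge, signs aside, at the transition state, acetonitrile in the conductor-like model lowers the barrier in 51, raises it in 16 and leaves it about the same in 33: this step belongs to the 33 with about the same barrier; in SMD acetonitrile raises this step's barrier.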